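Notes on one step, drawn as `COC(=O)c1ccc([C@H:5]2[CH:9]=[CH:6][CH2:2][O:8][S@:7]2=O)cc1>>COC(=O)c1ccc(/[CH:5]=[CH:9]/[CH:6]=[CH2:2])cc1.O=[S:7]=[O:8]`. C5 carries the aryl ring, and that ring holds the methyl ester group para to C5. C5 is also bound to S7 and to C9. C9 and C6 share the ring double bond. C2 is a methylene end, bound to C6 and to O8. S7 holds O8 and a second oxygen outside the ring. Six atoms make up the ring: C5, C9, C6, C2, O8 and S7. The drawing breaks C5-S7 and C2-O8. C5-C9 and C6-C2 each rise to a double bond, C9-C6 drops to a single bond, and O8-S7 rises to a double bond.

The step drawn here, read from left to right, is a retro-hetero-Diels-Alder loss of sulfur dioxide from a sultine to a diene.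

The forecaster reasoned that this extrusion should come relatively easily. The forecaster thought that the allylic carbon-oxygen bond at C2 should be prone to cleave. The benzylic position at C5 should help as the carbon-sulfur bond stretches. The forecaster argued that conjugation between the new diene and the aryl ring should lower the product side and with it the barrier. The forecaster judged that sulfur dioxide should leave as a very stable fragment. For the overall energy, the forecaster reasoned that electronic energy excludes the large entropy gain, so the fragmentation should be roughly thermoneutral. The conjugation gained was expected to tip the balance toward the products.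

Now, how high is the saddle point? Unless something else is named, an energy here is an electronic energy at ωB97M-V/def2-TZVP on geometries from B3LYP-D3(BJ)/def2-SVP in the gas phase, and a barrier is counted from the reactant at its lowest located minimum. Side by side, the barrier in electronic energy above the reactant at its lowest located minimum in the gas phase, always with the saddle point and the minima on both sides as optimised at B3LYP-D3(BJ)/def2-SVP, comes to 18.2 kcal/mol at B3LYP-D3(BJ)/def2-SVP, 17.1 kcal/mol at B3LYP/6-31G(d), 23.7 kcal/mol at M06-2X/def2-TZVP, 19.7 kcal/mol at PBE0-D3(BJ)/def2-TZVP and 23.9 kcal/mol at ωB97M-V/def2-TZVP. On the height of this saddle point, the blind forecast of 25.0 kcal/mol for the barrier in electronic energy above the reactant at its lowest located minimum at ωB97M-V/def2-TZVP//B3LYP-D3(BJ)/def2-SVP in the gas phase lies 1.1 kcal/mol over the calculated value and counts as a hit.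

Next come the shifts, each taken against the level of the geometries. Starting with the unadorned pairing, going from B3LYP-D3(BJ)/def2-SVP to B3LYP/6-31G(d)//B3LYP-D3(BJ)/def2-SVP, in electronic energy in the gas phase, lowers the barrier, counted from the reactant at its lowest located minimum, by 1.1 kcal/mol. Then, going from B3LYP-D3(BJ)/def2-SVP to PBE0-D3(BJ)/def2-TZVP//B3LYP-D3(BJ)/def2-SVP, in electronic energy in the gas phase, raises the barrier, counted from the reactant at its lowest located minimum, by 1.5 kcal/mol. The third entry goes like this: going from B3LYP-D3(BJ)/def2-SVP to M06-2X/def2-TZVP//B3LYP-D3(BJ)/def2-SVP, in electronic energy in the gas phase, raises the barrier, counted from the reactant at its lowest located minimum, by 5.5 kcal/mol.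

The medium comes last, with three continuum settings to note. First, going from the gas phase to a conductor-like polarizable continuum model of toluene at B3LYP-D3(BJ)/def2-SVP, in electronic energy, moves the barrier, counted from the reactant at its lowest located minimum, by 0.5 kcal/mol, which counts as about the same. Second, going from the gas phase to the SMD (solvation model based on density) continuum model of toluene at B3LYP-D3(BJ)/def2-SVP, in electronic energy, moves the barrier, counted from the reactant at its lowest located minimum, by 0.5 kcal/mol, which counts as about the same. Finally, going from the gas phase to the SMD (solvation model based on density) continuum model of acetonitrile at B3LYP-D3(BJ)/def2-SVP, in electronic energy, lowers the barrier, counted from the reactant at its lowest located minimum, by 1.1 kcal/mol.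

Where does the step lead? The path closes on a 3.5 kcal/mol reaction energy in electronic energy between the minima at the two ends of the path at ωB97M-V/def2-TZVP//B3LYP-D3(BJ)/def2-SVP in the gas phase. The geometry's own level has a 5.8 kcal/mol reaction energy in electronic energy between the minima at the two ends of the path at B3LYP-D3(BJ)/def2-SVP in the gas phase. The two molecules apart show a 6.2 kcal/mol reaction energy in electronic energy between the separate, relaxed molecules of the two sides at ωB97M-V/def2-TZVP//B3LYP-D3(BJ)/def2-SVP in the gas phase. The blind forecast of -2.0 kcal/mol for the reaction energy in electronic energy between the separate, relaxed molecules of the two sides at ωB97M-V/def2-TZVP//B3LYP-D3(BJ)/def2-SVP in the gas phase lies 8.2 kcal/mol under the calculated value.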